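What is the barrier of the step `CC[N-:6]/[N+:1](C)=[N:9]/C.[CH:4]#[CH:8]>>CC[N:6]1[N:1](C)[N:9](C)[CH:4]=[CH:8]1`, and how does its value depend on the kind of energy and the level of theory?

Two new bonds have to be made, N9-C4 and N6-C8, and the drawing breaks none. N9-N1, double on the left, drops to a single bond. C4-C8 is a triple bond on the left and a double bond in the product. N6 carries a formal negative charge and N1 a formal positive one; the product carries neither charge. The product is a ring of five atoms: N6, N1, N9, C4 and C8. The step drawn here, read from left to right, is a 1,3-dipolar cycloaddition of an azimine to an alkyne.

How high does the saddle point between the two ends stand? Which number belongs to which kind of energy? What does a change of level do to it?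

Energies are given in electronic energy at ωB97M-V/def2-TZVP//B3LYP-D3(BJ)/def2-SVP in the gas phase, unless something else is named, and a barrier is counted from the separated molecules. On that footing the calculation yields a barrier of 18.2 kcal/mol in electronic energy above the separated molecules at ωB97M-V/def2-TZVP//B3LYP-D3(BJ)/def2-SVP in the gas phase.

The bare electronic energy is where the kinds of energy begin. With the zero-point term the step shows a barrier of 19.7 kcal/mol in electronic energy with zero-point energy above the separated molecules at ωB97M-V/def2-TZVP//B3LYP-D3(BJ)/def2-SVP in the gas phase. For comparison, going from electronic energy to electronic energy with zero-point energy at B3LYP-D3(BJ)/def2-SVP in the gas phase raises the barrier, counted from the separated molecules, by 1.5 kcal/mol. Enthalpy comes next, with a barrier of 18.7 kcal/mol in enthalpy above the separated molecules at ωB97M-V/def2-TZVP//B3LYP-D3(BJ)/def2-SVP in the gas phase. For comparison, going from electronic energy to enthalpy at B3LYP-D3(BJ)/def2-SVP in the gas phase moves the barrier, counted from the separated molecules, by 0.5 kcal/mol, which counts as about the same. Free energy comes after it, with a barrier of 30.1 kcal/mol in free energy (harmonic, 1 atm) above the separated molecules at ωB97M-V/def2-TZVP//B3LYP-D3(BJ)/def2-SVP in the gas phase. Here too, going from electronic energy to free energy (harmonic, 1 atm) at B3LYP-D3(BJ)/def2-SVP in the gas phase raises the barrier, counted from the separated molecules, by 11.9 kcal/mol.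

The treatment of low modes after Grimme places the entropy of each vibration between that of a harmonic oscillator and that of a free rotor, closer to the rotor the softer the vibration, and leaves zero-point energy and enthalpy harmonic. Under that treatment the step has a barrier of 30.2 kcal/mol in free energy (low modes after Grimme, 1 atm) above the separated molecules at ωB97M-V/def2-TZVP//B3LYP-D3(BJ)/def2-SVP in the gas phase. The standard state is the remaining choice: the harmonic treatment gives a barrier of 28.2 kcal/mol in free energy (harmonic, 1 M) above the separated molecules at ωB97M-V/def2-TZVP//B3LYP-D3(BJ)/def2-SVP in the gas phase, and the treatment after Grimme gives a barrier of 28.3 kcal/mol in free energy (low modes after Grimme, 1 M) above the separated molecules at ωB97M-V/def2-TZVP//B3LYP-D3(BJ)/def2-SVP in the gas phase.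

The geometries now stay as they are, and the level of theory alone changes. The barrier in electronic energy above the separated molecules in the gas phase, always with the saddle point and the minima on both sides as optimised at B3LYP-D3(BJ)/def2-SVP, comes to 13.8 kcal/mol at B3LYP-D3(BJ)/def2-SVP, 16.6 kcal/mol at M06-2X/6-311+G(d,p), 14.1 kcal/mol at M06-2X/6-31G(d) and 18.2 kcal/mol at ωB97M-V/def2-TZVP. Set against the level of the geometries, in electronic energy in the gas phase, the change from B3LYP-D3(BJ)/def2-SVP to M06-2X/6-311+G(d,p)//B3LYP-D3(BJ)/def2-SVP raises the barrier, counted from the separated molecules, by 2.8 kcal/mol. As for the remaining level, in electronic energy in the gas phase, the change from B3LYP-D3(BJ)/def2-SVP to M06-2X/6-31G(d)//B3LYP-D3(BJ)/def2-SVP moves the barrier, counted from the separated molecules, by 0.3 kcal/mol, which counts as about the same.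

Where does the step lead? The step shows a reaction energy of -45.8 kcal/mol in electronic energy between the minima at the two ends of the path at B3LYP-D3(BJ)/def2-SVP in the gas phase. The path has a reaction energy of -46.3 kcal/mol in electronic energy between the minima at the two ends of the path at ωB97M-V/def2-TZVP//B3LYP-D3(BJ)/def2-SVP in the gas phase.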